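What has to be made and broken to get from the left side to the right side of `C/[C:9](=[CH:8]/[C:5](C1CCC1)=[O:7])[O:6][CH:4]=O>>C[C:9](/[CH:8]=[C:5](/C1CCC1)[O:7][CH:4]=O)=[O:6]`?

The bond to be made is O7-C4, and the bond to be broken is O6-C4. The step drawn here, read from left to right, is a 1,5-shift of an acyl group between the two oxygens of an enol ester of a 1,3-dicarbonyl compound. The step has one molecule on each side of the arrow, and the two are isomers. Let us read the left-hand structure piece by piece. Its backbone is a chain of three carbons, C9, C8 and C5, with an oxygen on each end of the chain. C9 carries a methyl group and O6, and a double bond joins it to C8, which carries one hydrogen. A single bond joins C8 to C5. C5 carries a cyclobutyl ring and holds O7 as a ketone oxygen through a double bond. O6 links C9 to C4 through single bonds. C4 is the carbon of a formyl group: beside O6 it bears one hydrogen and a doubly bonded oxygen that has no label. That formyl group is the acyl group of the step, and it stays whole: its hydrogen and its doubly bonded oxygen stand on C4 on both sides of the arrow.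

Shifting C4 from O6 to O7 also rearranges the bonds of the chain. C5-C8 rises to a double bond, and C8-C9 drops to a single bond. C9-O6 rises to a double bond, and O7-C5 drops to a single bond. What is new on the right is a formate ester at O7 on C5, and a ketone at C9, where O6 is now the carbonyl oxygen beside the methyl group.

In this class one molecule passes through the saddle point; level, geometries and harmonic frequencies: B3LYP-D3(BJ)/def2-SVP, gas phase; both barriers count from the reactant at its lowest located minimum. Added here is the change in zero-point energy, the energy that a molecule's vibrations keep even at absolute zero. The barrier goes from 10.4 kcal/mol in electronic energy to 10.3 kcal/mol with zero-point energy: by -0.1 kcal/mol. In the 213 reactions counted for this class the median correction is -0.5 kcal/mol, four in five from -0.9 kcal/mol to -0.3 kcal/mol. What to try on a further reaction of the class: take off 0.5 kcal/mol, allow a margin of 0.4 kcal/mol; at least four cases in five stayed inside that. 10.4 kcal/mol less 0.5 kcal/mol leaves 9.9 kcal/mol; computed: 10.3 kcal/mol; the gap, 0.4 kcal/mol, lies inside the margin.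

How often such an estimate holds was counted on some computed cases of the class; for further cases it may hold less often.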